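`C[C@:7]1(c2c(F)c(F)c(F)c(F)c2F)[CH2:5][C:1](=O)[O:6]1`

On C7 of `C[C@:7]1(c2c(F)c(F)c(F)c(F)c2F)[CH2:5][C:1](=O)[O:6]1` sit a methyl group and a pentafluorophenyl ring, whose five free ring positions all carry fluorine. C7 also holds O6 and the methylene carbon C5, and it bears four different groups, with one configuration drawn there. Next to C5 stands C1, a carbonyl carbon, and O6 links C1 back to C7. The four-membered ring is made of C7, C5, C1 and O6, and the carbonyl oxygen on C1 stands outside it.

The step as drawn is `C[C@:7]1(c2c(F)c(F)c(F)c(F)c2F)[CH2:5][C:1](=O)[O:6]1>>C[C:7](c1c(F)c(F)c(F)c(F)c1F)=[O:6].O=[C:1]=[CH2:5]`.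

As drawn, from left to right, this step is a [2+2] cycloreversion of a beta-lactone to a ketene and a carbonyl compound.

Which bonds of the four-membered ring break? C5-C7 breaks, and O6-C1 breaks. These two bonds lie across the ring from each other and share no atom. Each of the four ring atoms is cut from one of its two ring neighbours, and the ring opens into two separate molecules.

What becomes of the two ring bonds that stay? C5-C1 rises to a double bond, and C7-O6 rises to a double bond. No pair of atoms is joined here that was apart in the reactant.

What does each carbon bear at the end? C7, in the ketone `C[C:7](=[O:6])c1c(F)c(F)c(F)c(F)c1F`, bears O6, the methyl group and the pentafluorophenyl ring, three groups in place of four, and the configuration drawn in the reactant is gone. C1, in the ketene `[CH2:5]=[C:1]=O`, stands between C5 and its carbonyl oxygen, and C5 keeps its two hydrogens.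

Geometries from B3LYP-D3(BJ)/def2-SVP; on them electronic energies in the gas phase, barriers from the reactant at its lowest located minimum.

This step's barrier reads 55.1 kcal/mol at M06-2X/def2-TZVP and 55.7 kcal/mol at ωB97M-V/def2-TZVP, a move by +0.6 kcal/mol. For that change the class's median is +0.7 kcal/mol over 161 steps computed alike; eight of ten lie between +0.1 kcal/mol and +1.6 kcal/mol; this step lies inside that span. A next step of this class computed alike: its barrier at M06-2X/def2-TZVP plus the class's median, give or take 0.9 kcal/mol, is what to expect at ωB97M-V/def2-TZVP: it held in eight of ten or more of these steps. For this step too the sum came within the allowance: 55.8 kcal/mol, 0.1 kcal/mol from its barrier at ωB97M-V/def2-TZVP.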